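What the forecaster could see was the drawing of the reaction and the list of bonds that change; what it could not see was any number from the calculation. The step is drawn as `CC(C)O[C:2]1=[CH:9][C@@H:3](C)[S:8](=O)(=O)[CH2:6]1>>CC(C)O[C:2](/[CH:9]=[CH:3]\C)=[CH2:6].O=[S:8]=O`. As drawn, from left to right, this step is a cheletropic loss of sulfur dioxide from a 3-sulfolene to a diene.

The drawing can be read in some detail. The reactant holds a five-membered ring made of C2, C9, C3, S8 and C6, with a double bond between C2 and C9. C2 carries the isopropoxy group, C3 carries a methyl group, C6 is a methylene carbon, and S8 bears two oxygens. Two bonds break, C3-S8 and C6-S8, and sulfur dioxide leaves. C3-C9 rises to a double bond, C2-C6 rises to a double bond, and C9-C2 drops to a single bond. The drawing leaves open how far each of these bonds has moved at the saddle point, and how high that point lies.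

The forecaster reasoned that both carbon-sulfur bonds would break in one event. It expected C3-S8 to stretch further than C6-S8, because a carbon with a methyl group should accommodate partial positive or radical character better than the unsubstituted C6. The forecaster argued that the isopropoxy group on C2 would feed the emerging diene and trim the barrier a little. The forecaster concluded that the substituents would bring the barrier below that of a bare sulfolene. The forecaster pictured the carbon-sulfur bonds as stretched and the diene as partly formed. It also pictured the sulfur dioxide as still interacting strongly with both carbons. From this the forecaster concluded that the transition state would be central.

Take C3-S8, which joins sulfur to the carbon with the methyl group. The calculation has C3-S8 at 1.86 Å at the reactant end of the path and C3-S8 at 2.47 Å at the transition state. The forecast of 2.50 Å for C3-S8 is 0.03 Å longer than the calculated value and counts as a hit. The other bond joins sulfur to the methylene carbon. The computed structures have C6-S8 at 1.83 Å at the reactant end of the path and C6-S8 at 2.08 Å at the transition state. The forecast of 2.30 Å for C6-S8 is 0.22 Å longer than the calculated value. Set side by side, C6-S8 at the transition state, 2.08 Å, is shorter than C3-S8, 2.47 Å.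

Lengths alone leave the question of how far each bond has come. For that question, bond orders are Wiberg bond orders in the IAO basis and charges are IAO charges, at B3LYP-D3(BJ)/def2-SVP. The two bonds to sulfur appear as C3-S8 with a bond order of 0.27 at the transition state and C6-S8 with a bond order of 0.51. Within the carbon chain the calculation has C3-C9 with a bond order of 1.41, C2-C6 with a bond order of 1.19 and C9-C2 with a bond order of 1.42. Expressed as progress, C3-S8 has made 64% of its change in bond order, and C6-S8 has made 37% of its change in bond order. At the transition state, C6-S8 is less advanced than C3-S8. On average the two breaking bonds stand at 51% of their change in bond order at the transition state. The blind forecast that the transition state would be central holds: the saddle point is central. The path runs in one stage.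

The charges on the three atoms of the breaking bonds come next. The sulfur centre appears as S8 with a charge of 1.90 e at the reactant end of the path and S8 with a charge of 1.50 e at the transition state. The carbon with the methyl group appears as C3 with a charge of -0.27 e at the reactant end of the path and C3 with a charge of -0.11 e at the transition state. The methylene carbon appears as C6 with a charge of -0.47 e at the reactant end of the path and C6 with a charge of -0.43 e at the transition state.

The energetics remain to be set out. Here energies are given in electronic energy at ωB97M-V/def2-TZVP//B3LYP-D3(BJ)/def2-SVP in the gas phase, unless something else is named, and a barrier is counted from the reactant at its lowest located minimum. Between the ring and its two fragments the computed balance is a reaction energy of 20.0 kcal/mol in electronic energy between the separate, relaxed molecules of the two sides at ωB97M-V/def2-TZVP//B3LYP-D3(BJ)/def2-SVP in the gas phase. For the crossing itself, the calculation gives a 37.2 kcal/mol barrier in electronic energy above the reactant at its lowest located minimum at ωB97M-V/def2-TZVP//B3LYP-D3(BJ)/def2-SVP in the gas phase. The blind forecast of 35.0 kcal/mol for the barrier in electronic energy above the reactant at its lowest located minimum at ωB97M-V/def2-TZVP//B3LYP-D3(BJ)/def2-SVP in the gas phase lies 2.2 kcal/mol under the calculated value.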